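Look at what is drawn, `C[C:7](/[CH:1]=[C:4](/c1ccc(F)cc1)[CH:9]=[CH2:2])=[C:8]=O>>C[C:7]1=[CH:1][C:4](c2ccc(F)cc2)=[CH:9][CH2:2][C:8]1=O`: a methyl group sits on C7, next to the ketene carbon C8, a fluorophenyl group sits on C4 in the middle of the chain, and C2 is a methylene end. As drawn, from left to right, this step is a six-electron ring closure of a dienylketene to a cyclohexa-2,4-dienone. The new bond is C8-C2. C8-C7 drops to a single bond, C7-C1 rises to a double bond, C1-C4 drops to a single bond, C4-C9 rises to a double bond, and C9-C2 drops to a single bond. The product is drawn with a six-membered ring.

What has to be known next? How high is the saddle point between these two minima? And when somebody quotes "the barrier", which kind of energy is meant, and counted from where?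

Each number needs its basis stated: barriers are counted from the minimum at the reactant end of the path; unless something else is named they are given in electronic energy, in the gas phase, at ωB97M-V/def2-TZVP//B3LYP-D3(BJ)/def2-SVP. The calculation finds a barrier in electronic energy above the minimum at the reactant end of the path at ωB97M-V/def2-TZVP//B3LYP-D3(BJ)/def2-SVP in the gas phase that comes to 10.1 kcal/mol.

That is the bare number for this saddle point. What becomes of it once zero-point energy is included? The step then shows a barrier in electronic energy with zero-point energy above the minimum at the reactant end of the path at ωB97M-V/def2-TZVP//B3LYP-D3(BJ)/def2-SVP in the gas phase that comes to 9.7 kcal/mol. Enthalpy is the next kind to check. Here the same saddle point has a barrier in enthalpy above the minimum at the reactant end of the path at ωB97M-V/def2-TZVP//B3LYP-D3(BJ)/def2-SVP in the gas phase that comes to 9.1 kcal/mol.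

Now for the free energy, with every mode treated as harmonic. The step has a barrier in free energy (harmonic, 1 atm) above the minimum at the reactant end of the path at ωB97M-V/def2-TZVP//B3LYP-D3(BJ)/def2-SVP in the gas phase that comes to 10.8 kcal/mol. Does the shift look different at the level of the geometries? Going from electronic energy to free energy (harmonic, 1 atm) at B3LYP-D3(BJ)/def2-SVP in the gas phase moves the barrier, counted from the minimum at the reactant end of the path, by 0.7 kcal/mol, which counts as about the same. A sceptic then asks how much rests on the treatment of the low modes. The alternative treatment brings a barrier in free energy (low modes after Grimme, 1 atm) above the minimum at the reactant end of the path at ωB97M-V/def2-TZVP//B3LYP-D3(BJ)/def2-SVP in the gas phase that comes to 10.5 kcal/mol.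

One choice remains open. The standard state of a dissolved species is the fixed reference concentration at which its free energy is quoted. On that reference, the harmonic treatment gives a barrier in free energy (harmonic, 1 M) above the minimum at the reactant end of the path at ωB97M-V/def2-TZVP//B3LYP-D3(BJ)/def2-SVP in the gas phase that comes to 10.8 kcal/mol. The low-mode treatment, on the same reference, gives a barrier in free energy (low modes after Grimme, 1 M) above the minimum at the reactant end of the path at ωB97M-V/def2-TZVP//B3LYP-D3(BJ)/def2-SVP in the gas phase that comes to 10.5 kcal/mol.

Where does the step lead? The step shows a reaction energy in electronic energy between the minima at the two ends of the path at B3LYP-D3(BJ)/def2-SVP in the gas phase that comes to -33.3 kcal/mol. It also shows a reaction energy in electronic energy between the minima at the two ends of the path at ωB97M-V/def2-TZVP//B3LYP-D3(BJ)/def2-SVP in the gas phase that comes to -33.6 kcal/mol.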